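I start with what is drawn. One partner is `O=C(O)O`, labelled `O[C:2](O)=[O:3]`. Its carbon C2 carries two hydroxyl groups and a double bond to O3. The other partner is `OCCO`, labelled `O[CH2:5][CH2:1][OH:9]`. Here C5 and C1 are two methylene carbons joined to each other. C5 bears a hydroxyl group. C1 bears O9, and O9 bears H9.

Now the products: `O[CH2:5][C:2](O)(O)[OH:3]` and `[CH2:1]=[O:9]`. I read off the changes. C5-C2 forms. H9-O3 forms. C5-C1 breaks. O9-H9 breaks. C1-O9 rises to a double bond, and C2-O3 drops to a single bond. I count the atoms involved: H9, O9, C1, C5, C2, O3. The reacting atoms form a ring of six atoms at the transition state.

What would one expect from the structures alone? The forecaster reasoned that moving a saturated carbon from one carbon to another should be costly, because the carbon would have to bridge with poor overlap. It thought that C2 would accept the incoming carbon poorly, since the two hydroxyl groups should feed density into it. It judged that the new double bond to oxygen would not make up for this cost. The forecaster expected the proton to be the most mobile atom, and it expected this shift to weaken C5-C1. It reasoned that C5 would close onto C2 only once the old carbon-carbon bond was gone, so C5-C1 should change before C5-C2. The forecaster concluded that the saddle point should be late, because the new carbon-carbon bond would still be unformed there, but this reason is mistaken: an unformed new bond in itself points to an early saddle point. The forecaster expected that the path would run in two stages. It expected the proton shift and the weakening of the old bond to come in the opening stage, and it expected the closure of the new bond to come afterwards.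

Now I walk the path. I need conventions. For the energies, the level is B3LYP-D3(BJ)/def2-SVP in the gas phase and the energies are given in electronic energy, unless something else is named; a barrier is counted from the complex of the two partners. For the bonds, the bond orders are of Wiberg's kind, in the IAO basis.

I go to the middle of the stretch and look at all four forming and breaking bonds of the ring at once. 50% into the stretch of the path in which the bonds change, the electronic energy at B3LYP-D3(BJ)/def2-SVP in the gas phase stands at 91.2 kcal/mol above the complex of the two partners; C5-C2 is 2.21 Å long (bond order 0.37), H9-O3 is 1.09 Å long (0.56), C5-C1 is 2.26 Å long (0.36), O9-H9 is 1.33 Å long (0.30).

Where is the saddle point? The transition state lies at 51% of the stretch of the path in which the bonds change. I commit to that and ask what stands there between the proton and the carbon. At the transition state, O9-H9 and H9-O3 are about equally far along. Also, H9-O3 is further along than C5-C2 at the transition state.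

How high is the top? The optimised saddle point has a barrier in electronic energy above the complex of the two partners at B3LYP-D3(BJ)/def2-SVP in the gas phase that comes to 91.2 kcal/mol. A second energy on the same geometry yields a barrier in electronic energy above the complex of the two partners at ωB97M-V/def2-TZVP//B3LYP-D3(BJ)/def2-SVP in the gas phase that comes to 96.0 kcal/mol. On the height, the blind forecast of 50.0 kcal/mol for the barrier in electronic energy above the complex of the two partners at B3LYP-D3(BJ)/def2-SVP in the gas phase was 41.2 kcal/mol too low.

Next I go to the product end of the stretch. I look at whether C5 has settled on C2 and where H9 stands. 100% into the stretch of the path in which the bonds change, the electronic energy at B3LYP-D3(BJ)/def2-SVP in the gas phase stands at 60.1 kcal/mol above the complex of the two partners; C5-C2 is 1.66 Å long (bond order 0.88), H9-O3 is 0.98 Å long (0.75), C5-C1 is 2.56 Å long (0.04), O9-H9 is 1.63 Å long (0.11).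

Three questions remain. Position of the saddle point: the blind forecast that the transition state would be late holds: judged by how far the bond changes have come, the transition state is late. As for the two carbon-carbon bonds, the forecast that C5-C1 would change before C5-C2 along the path has the numbers leaning in its favour: in the middle of the stretch they put the breaking of C5-C1 ahead of the forming of C5-C2, though not by enough on every measure for a firm call. The forecast that the path would run in two stages does not hold: the path has a single stage.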